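Consider the ring opening `C1O[CH2:1][CH2:2][CH2:3][CH:5]=[CH:6]1>>C(O[CH:1]=[CH2:2])[CH2:6][CH:5]=[CH2:3]`, in which the seven-membered cyclic ether `[CH:5]1=[CH:6]CO[CH2:1][CH2:2][CH2:3]1` gives the open-chain vinyl ether `[CH2:3]=[CH:5][CH2:6]CO[CH:1]=[CH2:2]`. Unless something else is named, an energy here is an electronic energy with zero-point energy at ωB97X-D3/def2-TZVP in the gas phase, and a barrier is counted from the reactant as the data set optimised it. The energies at ωB97X-D3/def2-TZVP are those of the data set of Grambow, Pattanaik and Green; the set checked that the motion of the imaginary mode fits the bonds that change and reports no path followed down from the saddle point; bond orders, charges and any energy named at B3LYP-D3(BJ)/def2-SVP are ours, on the data set's geometries. How high is the barrier, and which of C2-C3 and C6-H1 has come further at the transition state?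

The solution begins with the drawn structures. In the reactant, C1 is the ring carbon next to oxygen and carries H1. C1 is bonded to C2, C2 to C3, C3 to C5, and C5 is joined to C6 by the ring's double bond. In the product, the former H1 sits on C6, and the ring is open between C2 and C3. Three bonds are therefore made or unmade: C6-H1 forms, C1-H1 breaks, C2-C3 breaks. The remaining bonds of the set shift: C2-C1 rises to a double bond, C5-C3 rises to a double bond, and C6-C5 drops to a single bond. The atoms C1, C2, C3, C5, C6 and H1 make up a ring of six reacting atoms at the transition state. The product side is one molecule, an isomer of the reactant.

What does the geometry of the saddle point look like? The calculation gives 1.32 Å for C6-H1 and 1.40 Å for C1-H1 and 2.18 Å for C2-C3 at the transition state, against a C2-C3 distance of 1.53 Å in the reactant as the data set optimised it. The hydrogen lies between its two carbon atoms, and the calculation finds a single imaginary frequency of 1267i cm-1.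

How far has each bond come? Here by bond order is meant the Wiberg bond order in the IAO basis, by charge the IAO charge, at B3LYP-D3(BJ)/def2-SVP on the data set's geometries. On the two bonds of the question: C2-C3 stands at 56% of its change in bond order at the transition state, and C6-H1 stands at 52% of its change in bond order. The calculation's comparison is that at the transition state, C2-C3 and C6-H1 are about equally far along. For the third bond, C1-H1 stands at 57% of its change in bond order at the transition state. Do the six changes keep pace with one another? The calculation gives a synchronicity of 0.97 at the transition state, and this is a central transition state.

How high is the climb? The calculation gives a barrier of 67.0 kcal/mol in electronic energy with zero-point energy at ωB97X-D3/def2-TZVP in the gas phase (above the reactant as the data set optimised it). How do the two sides compare in energy? The calculation gives a reaction energy of 14.6 kcal/mol in electronic energy with zero-point energy at ωB97X-D3/def2-TZVP in the gas phase (between the two sides as the data set optimised them). For the ring closure, the way back, it gives a reverse barrier of 52.3 kcal/mol in electronic energy with zero-point energy at ωB97X-D3/def2-TZVP in the gas phase (above the product as the data set optimised it).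

The answer: a barrier of 67.0 kcal/mol in electronic energy with zero-point energy at ωB97X-D3/def2-TZVP in the gas phase (above the reactant as the data set optimised it); C2-C3 and C6-H1 equally far along at the transition state.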